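`C[C:2]#[N+:8][CH2-:1].C[C:4]#[C:7]c1ccc(F)cc1`

Study notes, starting with the groups at the reacting atoms. One molecule has a methyl group on C2 and only two hydrogens on C1; the other has a methyl group on C4 and a para-fluorophenyl ring on C7. The step as drawn: `C[C:2]#[N+:8][CH2-:1].C[C:4]#[C:7]c1ccc(F)cc1>>C[C:2]1=[N:8][CH2:1][C:7](c2ccc(F)cc2)=[C:4]1C`. The step drawn here, read from left to right, is a 1,3-dipolar cycloaddition of a nitrile ylide to an alkyne.

Left side, the ylide `[CH2-:1][N+:8]#[C:2]C`: a chain of three atoms, C1, N8 and C2, with a formal minus charge on the methylene carbon C1, a formal plus charge on N8, and a triple bond running from N8 to C2. Its partner, the alkyne `C[C:4]#[C:7]c1ccc(F)cc1`, has its triple bond between C4 and C7, with a carbon substituent at each end. Right side, `CC1=NCC(c2ccc(F)cc2)=C1C`: one neutral molecule, a five-membered ring holding a single nitrogen.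

Two bonds form. C2-C4 is a new bond joining the methyl-bearing end of the ylide to the methyl-bearing alkyne carbon. C1-C7 is a new bond joining the methylene carbon to the alkyne carbon that bears the aryl ring. No bond breaks as drawn. C4-C7 is drawn double in the product, and the ylide's triple bond is drawn double as well. In the product N8 is an imine nitrogen and C1 a ring methylene, both without formal charge.

Geometries, harmonic frequencies and energies are all computed at B3LYP-D3(BJ)/def2-SVP in the gas phase; for both reaction energies the reactant side's energy is taken off the product side's: a difference between the separate, relaxed molecules of the two sides; throughout this class two molecules become one. A correction of +5.6 kcal/mol leads from this step's reaction energy of -90.7 kcal/mol in electronic energy to -85.1 kcal/mol with zero-point energy. Every vibration keeps some energy even at absolute zero, its zero-point energy; one molecule made from two has more vibrations than the two had together. Over all 22,029 computed steps in which two molecules become one, whatever their class, none larger than 28 non-hydrogen atoms, the median correction is +4.5 kcal/mol, four in five from +3.4 kcal/mol to +5.6 kcal/mol; for a step whose class is not counted, that gives: electronic reaction energy plus 4.5 kcal/mol, margin 1.1 kcal/mol. That count is mostly of cycloadditions, though, and a whole class of any kind can lie outside its margin. In this one class 296 steps are counted: median correction +5.7 kcal/mol, four fifths of them between +5.4 kcal/mol and +6.4 kcal/mol; this step lies inside that range. For a further step of the class: add 5.7 kcal/mol to its electronic reaction energy to obtain the one with zero-point energy; margin 0.7 kcal/mol, as far as that range reaches from the median; what the margin covers is the correction's spread, not the error of a reaction energy. On this step, by the count of molecules alone, -90.7 kcal/mol plus 4.5 kcal/mol gives -86.2 kcal/mol, 1.1 kcal/mol from the computed -85.1 kcal/mol: inside the count's margin of 1.1 kcal/mol. Worked with the class's median, -90.7 kcal/mol plus 5.7 kcal/mol comes to -85.0 kcal/mol, 0.1 kcal/mol from the computed -85.1 kcal/mol, inside the class's margin of 0.7 kcal/mol; on this step the class's rule is the closer of the two.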